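`CN(C)C(=O)[CH-:3][S@+:8](C)[CH2:7][CH:9]=[CH2:1]`

Two bonds are at stake here, C1-C3 and C7-S8, and you can find both in the drawing: `CN(C)C(=O)[CH-:3][S@+:8](C)[CH2:7][CH:9]=[CH2:1]>>CN(C)C(=O)[C@H:3]([CH2:1][CH:9]=[CH2:7])[S:8]C`. The step drawn here, read from left to right, is a [2,3]-sigmatropic rearrangement of an allylic sulfonium or ammonium ylide.

What do you have on the left? It is a single molecule with two formal charges. S8 is a positive sulfur, drawn with a defined configuration, and it carries three carbons: a methyl group, C3 and C7. C3 is the negative carbon, with one hydrogen and the carbonyl carbon of a dimethylamide group on it. C7 is a methylene joined to C9, and C9 is double-bonded to the methylene end C1.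

And on the right? This is a neutral molecule with no formal charges. C3 has four partners here: a hydrogen, the carbonyl carbon of the dimethylamide group, S8 and C1, and it is drawn as a stereocentre. S8 is an uncharged sulfur with two carbons on it, C3 and the methyl group.

Which bonds differ? C1-C3 forms, a new carbon-carbon bond, and C7-S8 breaks. Along the allyl chain, C9-C7 rises to a double bond and C1-C9 drops to a single bond. C7 is now the methylene end of the chain, and C1 is a methylene between C3 and C9.

By reaction energy is meant the difference between the reactant and the product, each at its lowest located minimum; the geometries come from B3LYP-D3(BJ)/def2-SVP and stay the same at both levels; the energies are electronic, in the gas phase. This step's reaction energy reads -39.0 kcal/mol at B3LYP-D3(BJ)/def2-SVP and -33.8 kcal/mol at B3LYP-D3(BJ)/def2-TZVP: the reaction energy shifts by +5.2 kcal/mol. Over 43 counted steps of this class, the median shift is +5.6 kcal/mol, with eight of ten between +1.6 kcal/mol and +6.2 kcal/mol; this step is among those counted and lies inside that span. For a further step in this class, add 5.6 kcal/mol to its reaction energy at B3LYP-D3(BJ)/def2-SVP to estimate the one at B3LYP-D3(BJ)/def2-TZVP, give or take 4.0 kcal/mol (how far that span reaches from its median); that margin is on the change of level alone. On this step: -39.0 kcal/mol plus 5.6 kcal/mol gives -33.4 kcal/mol; the value computed at B3LYP-D3(BJ)/def2-TZVP is -33.8 kcal/mol; the two values lie 0.4 kcal/mol apart, inside the margin.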